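Let us begin with what the forecaster had in front of it: the structures, the bonds that change, the level, the medium and the question asked. Nothing of the calculation reached it, neither an energy nor a distance nor a bond order. So we put the same thing on the board and read it the same way.

The step as drawn is `C[C@@]1(S(C)(=O)=O)C[C@H:5]2[C:9](=O)[O:3][C@@H:7]1[CH:8]=[CH:1]2>>O=[C:9]=[O:3].C[C@@]1(S(C)(=O)=O)C[CH:5]=[CH:1][CH:8]=[CH:7]1`.

The reactant is a bicycle: a six-membered carbon ring with one double bond, spanned by a lactone bridge. The bridge runs from C5 through C9 and O3 to C7, and the double bond lies between C1 and C8. The quaternary carbon joined to C7 bears a methyl group and a methylsulfonyl group. On the right of the arrow stand carbon dioxide and a cyclohexadiene that keeps this quaternary carbon. Reading across the arrow, C5-C9 and C7-O3 break, and O3-C9 rises to a double bond. In the ring, C5-C1 and C8-C7 each gain double-bond character, while C1-C8 drops to a single bond.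

The step drawn here, read from left to right, is a retro-Diels-Alder loss of carbon dioxide from the bicyclic adduct of a 2-pyrone and an alkene.

Now for the forecaster's reasoning, taken one question at a time. On the height of the climb, the forecaster reasoned that the great stability of carbon dioxide should ease the step, but that a carbon-carbon bond and a carbon-oxygen bond would still have to be largely undone at the saddle point. On the distances, the forecaster thought the carbon-oxygen bond the weaker and the more polarised of the two. The forecaster expected O3 to carry negative charge and C9 to take on the linear character of carbon dioxide. So C7-O3 should stretch further than C5-C9. On the look of the saddle point, the forecaster pictured both bonds partly broken, the diene partly formed and the carbon dioxide unit still bent. That would put the saddle point roughly midway along the path, neither clearly early nor clearly late.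

Now we turn to the optimised structures. We look at the carbon-carbon bond of the bridge, where the calculation starts from a C5-C9 distance of 1.53 Å at the reactant end of the path and arrives at a C5-C9 distance of 1.75 Å at the transition state. The forecast of 2.15 Å for C5-C9 proved 0.40 Å too long. Across the bridge, the carbon-oxygen bond goes from a C7-O3 distance of 1.45 Å at the reactant end of the path to a C7-O3 distance of 2.19 Å at the transition state. The forecast of 2.30 Å for C7-O3 proved 0.11 Å too long, which counts as a hit.

How far has each bond come on its way? As our measure, the charges are IAO charges and the bond orders are of Wiberg's kind, in the IAO basis, at B3LYP-D3(BJ)/def2-SVP. The bond order of C5-C9 at the transition state, 0.63, is larger than that of C7-O3, 0.27. C5-C9 has made 34% of its change in bond order at the transition state, and C7-O3 has made 70% of its change in bond order. On average the two breaking bonds stand at 52% of their change in bond order, and the calculation assigns a synchronicity of 0.65 at the transition state. Around the carbon ring we find a bond order of 1.24 for C5-C1 at the transition state, a bond order of 1.43 for C8-C7 and a bond order of 1.45 for C1-C8. The departing unit carries a bond order of 1.48 for O3-C9. The blind forecast that the transition state would be central holds: the saddle point is central. Along the path the bonds change in one stage.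

That leaves the energies. For these, the setting, unless another is named: electronic energy, M06-2X/def2-TZVP//B3LYP-D3(BJ)/def2-SVP, the gas phase, with a barrier measured from the minimum at the reactant end of the path. Between the bicycle and its two fragments the calculation places a -9.3 kcal/mol reaction energy in electronic energy between the minima at the two ends of the path at M06-2X/def2-TZVP//B3LYP-D3(BJ)/def2-SVP in the gas phase. We can also surround the molecule with a continuum. At B3LYP-D3(BJ)/def2-SVP, in electronic energy, a conductor-like polarizable continuum model of acetonitrile in place of the gas phase lowers the barrier, counted from the reactant at its lowest located minimum, by 2.7 kcal/mol. At B3LYP-D3(BJ)/def2-SVP, in electronic energy, a conductor-like polarizable continuum model of toluene in place of the gas phase lowers the barrier, counted from the reactant at its lowest located minimum, by 1.4 kcal/mol.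

Now the barrier itself: on the geometries optimised at B3LYP-D3(BJ)/def2-SVP, the saddle point's and those of the minima on both sides, the barrier in electronic energy above the minimum at the reactant end of the path in the gas phase comes to 29.9 kcal/mol at B3LYP-D3(BJ)/def2-SVP, 29.5 kcal/mol at B3LYP-D3(BJ)/6-31G(d), 28.0 kcal/mol at B3LYP-D3(BJ)/def2-TZVP, 35.3 kcal/mol at PBE0-D3(BJ)/def2-SVP and 38.7 kcal/mol at M06-2X/def2-TZVP. The blind forecast of 33.0 kcal/mol for the barrier in electronic energy above the minimum at the reactant end of the path at M06-2X/def2-TZVP//B3LYP-D3(BJ)/def2-SVP in the gas phase proved 5.7 kcal/mol too low.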